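The forecaster thought of the ring in the left-hand structure first. The step as drawn is `CC1(C)[CH:7]=[CH:6][CH:5]=[CH:1]1.NC(=O)[CH:4]=[CH2:2]>>CC1(C)[C@@H:7]2[CH:6]=[CH:5][C@H:1]1[C@H:4](C(N)=O)[CH2:2]2`. The step drawn here, read from left to right, is a Diels-Alder reaction. Partner A is `CC1(C)[CH:7]=[CH:6][CH:5]=[CH:1]1`, which bears C1, C5, C6 and C7, and partner B is `[CH2:2]=[CH:4]C(N)=O`, which bears C2 and C4.

What can be read off the drawing before any calculation? Partner A is a five-membered ring: C1, C5, C6, C7 and one further carbon that carries two methyl groups. C1 and C7 are the two ring atoms bonded to that carbon. In partner B, C4 carries the carbamoyl group and C2 is a bare methylene end. In the drawn product C7-C2 and C1-C4 are new bonds, C6-C5 rises to a double bond, and C7-C6, C5-C1 and C2-C4 each drop to a single bond.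

Three questions open up at this point: how high the barrier stands, how long the two new bonds are at the saddle point, and where on the path that saddle point lies. The forecaster reasoned that the ring was locked in the shape needed to react, and that the amide group would pull electron density out of the alkene. It judged that these two points would bring the barrier below that of an unactivated alkene. The new bonds were expected to be unequal. The forecaster argued that the amide group would stabilise partial charge and radical character on C4. It reasoned that bond formation at C4 would lag, so that C1-C4 would be the longer bond and C7-C2 the shorter. The forecaster judged that both distances would still lie beyond a full single bond. It pictured the ring as only partly rehybridised, and it concluded that the transition state would be central, neither reactant-like nor product-like.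

Now to the calculation, and to the plainest question of all: how does the path run? Along the path the bonds change in one stage.

How high is the pass? A height means nothing until its terms are fixed, and unless something else is named, an energy here is an electronic energy at ωB97M-V/def2-TZVP on geometries from B3LYP-D3(BJ)/def2-SVP in the gas phase and a barrier is counted from the separated molecules. This step's numbers are for its exo transition state, which lies above the endo one. One method alone would be thin evidence, so several are worth setting side by side. Keeping the structures of the saddle point and of the minima on both sides as B3LYP-D3(BJ)/def2-SVP gave them, the barrier in electronic energy above the separated molecules in the gas phase is 14.4 kcal/mol at B3LYP-D3(BJ)/def2-SVP, 16.5 kcal/mol at M06-2X/6-31G(d), 20.3 kcal/mol at M06-2X/def2-TZVP, 18.7 kcal/mol at ωB97X-D/def2-SVP and 20.8 kcal/mol at ωB97M-V/def2-TZVP. The blind forecast of 19.0 kcal/mol for the barrier in electronic energy above the separated molecules at ωB97M-V/def2-TZVP//B3LYP-D3(BJ)/def2-SVP in the gas phase proved 1.8 kcal/mol too low, which counts as a hit.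

Does the medium matter to this height? At B3LYP-D3(BJ)/def2-SVP, in electronic energy, the SMD (solvation model based on density) continuum model of acetonitrile in place of the gas phase raises the barrier, counted from the separated molecules, by 2.2 kcal/mol. The other solvent can be tested in the same way. At B3LYP-D3(BJ)/def2-SVP, in electronic energy, the SMD (solvation model based on density) continuum model of toluene in place of the gas phase raises the barrier, counted from the separated molecules, by 1.8 kcal/mol.

And what lies beyond the saddle point? The step as a whole has a -29.1 kcal/mol reaction energy in electronic energy between the separate, relaxed molecules of the two sides at ωB97M-V/def2-TZVP//B3LYP-D3(BJ)/def2-SVP in the gas phase.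

Where does the cost of the climb lie? Each partner has to change shape to reach the saddle point. The electronic distortion energy of partner A at B3LYP-D3(BJ)/def2-SVP in the gas phase, 20.7 kcal/mol, is larger than that of partner B, 10.8 kcal/mol. Set against that distortion is an electronic interaction energy of -17.2 kcal/mol between the two distorted partners at the transition state at B3LYP-D3(BJ)/def2-SVP in the gas phase.

Which pair of frontier orbitals is the one to look at? The gap from the HOMO of partner B to the LUMO of partner A at B3LYP-D3(BJ)/def2-SVP, 6.3 eV, is larger than the gap from the HOMO of partner A to the LUMO of partner B at B3LYP-D3(BJ)/def2-SVP, 4.9 eV.

The geometry of the saddle point needs checking bond by bond. The optimised structure has C7-C2 at 2.15 Å at the transition state. The forecast of 2.15 Å for C7-C2 proved exactly right, which counts as a hit. The other new bond appears as C1-C4 at 2.40 Å. The forecast of 2.35 Å for C1-C4 proved 0.05 Å too short, which counts as a hit. The two bonds then arrive at C7-C2 at 1.56 Å at the product end of the path and C1-C4 at 1.58 Å.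

Bond orders and charges come next, and the charges are IAO charges and the bond orders are of Wiberg's kind, in the IAO basis, at B3LYP-D3(BJ)/def2-SVP. Has charge moved between the molecules by the time they reach the saddle point? Partner A has given up 0.09 e of charge at the transition state, and partner B has taken up 0.09 e of charge at the transition state. Atom by atom, the ring end goes from a charge of -0.14 e on C7 at the reactant end of the path to a charge of -0.11 e on C7 at the transition state. Its new neighbour goes from a charge of -0.23 e on C2 at the reactant end of the path to a charge of -0.26 e on C2 at the transition state.

What remains is the question of position, and it can be asked of every changing bond. Inside the ring the saddle point has C6-C5 with a bond order of 1.40, C7-C6 with a bond order of 1.41 and C5-C1 with a bond order of 1.48. In the other molecule it has C2-C4 with a bond order of 1.47. The new bonds stand at C7-C2 with a bond order of 0.42 and C1-C4 with a bond order of 0.30. Measured against the whole path, C7-C2 stands at 43% of its change in bond order, and C1-C4 stands at 31% of its change in bond order. On average the two forming bonds stand at 37% of their change in bond order. The blind forecast that the transition state would be central does not hold: the transition state is early.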